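In `O=[CH:9][CH2:7][C:1](O)=[O:6]>>O=[CH:9][O:6][C:1](O)=[CH2:7]`, the bond to make is C9-O6 and the bond to break is C7-C9. A class means here the same pattern of bonds that form, break or change their order, between the same elements; its members are steps of two public data sets, computed anew. The reactant is a chain of three carbons, with an aldehyde at one end and a carboxylic acid at the other. C9 is the aldehyde carbon: it bears one hydrogen and a doubly bonded oxygen, and it is tied to the chain through C7. C7 is the methylene carbon between the two functional groups, with two hydrogens, bonded to both C9 and C1. C1 is the acid carbon, and it bears a hydroxyl group and the carbonyl oxygen O6. O6 starts out bonded to C1 alone, and three bonds separate it from C9 along the chain. The step takes the aldehyde carbon off the methylene carbon and puts it on the carbonyl oxygen of the acid, with its hydrogen and its doubly bonded oxygen still in place. C7-C9 breaks and C9-O6 forms. In the same step, C7-C1 rises to a double bond and C1-O6 drops to a single bond. At the saddle point, C1, C7, C9 and O6 form a ring of four atoms. No hydrogen changes its atom, and the hydroxyl group stays on C1. The product is a formate ester in which O6 bridges C9 and C1, and C7 is now a terminal methylene end. Reactant and product are isomers. Both barriers are electronic energies in the gas phase, counted from the minimum at the reactant end of the path, on geometries from B3LYP-D3(BJ)/def2-SVP. This step's barrier reads 56.4 kcal/mol at B3LYP/def2-SVP and 56.0 kcal/mol at B3LYP-D3(BJ)/def2-SVP, a move by -0.4 kcal/mol. Its class, 241 steps computed alike, has a median of +0.3 kcal/mol for that change, with eight of ten from -0.4 kcal/mol to +0.7 kcal/mol: this step lies at the lower edge of that span. The class's median move, +0.3 kcal/mol, is small: what counts on a next step of this class computed alike is the allowance: the barrier at B3LYP/def2-SVP with the median added came within 0.7 kcal/mol of the barrier at B3LYP-D3(BJ)/def2-SVP in eight of ten or more of these steps. On this step itself 56.4 kcal/mol with the median added gives 56.7 kcal/mol, 0.7 kcal/mol from the 56.0 kcal/mol at B3LYP-D3(BJ)/def2-SVP: within that allowance; without the median added the miss is 0.4 kcal/mol; this step is itself among the 241 steps counted.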